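Two unlike ends meet in this case, and the drawn structures already show where the choice lies. The alkene `CC(=O)O[CH:1]=[C:6](C)C` has a hydrogen and the oxygen of an acetoxy group on C1, while C6 bears two methyl groups and no hydrogen. The azide `C[N:9]=[N+:2]=[N-:4]` has a methyl group on N9, a formal positive charge on the central N2 and a formal negative charge on the bare terminal N4. Each end of the azide must bond to one end of the alkene, and two orientations can do this. In the methyl-bearing carbon at substituted nitrogen path, N9-C6 and N4-C1 form, giving `CC(=O)O[C@H:1]1[N:4]=[N:2][N:9](C)[C:6]1(C)C`. In the methyl-bearing carbon at terminal nitrogen path, N9-C1 and N4-C6 form, giving `CC(=O)O[C@@H:1]1[N:9](C)[N:2]=[N:4][C:6]1(C)C`. Each product is a five-membered ring of C1, C6, N9, N2 and N4. In both, C1-C6 drops to a single bond and N9-N2 drops to a single bond. Where N9 is bonded to C6, its methyl group stands next to the two methyl groups on C6; where N9 is bonded to C1, it stands next to the acetoxy group.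

From these structures the forecaster reasoned that the ester oxygen would feed its lone pair into the double bond. That should leave C6 as the electron-rich end of the alkene and C1 as the electron-poor end. The forecaster thought that N4 would be the electrophilic end of the azide and that N9 would behave as the donor end. A matched pairing would then put C6 onto N4 and C1 onto N9. The forecaster argued that the other orientation would press the methyl group on N9 against the two methyl groups on C6. The forecaster thought that bonding C6 to the bare N4 would cost less than bonding it to N9. The forecaster reasoned that the acetoxy group could rotate away from the incoming nitrogen. The forecaster expected that the methyl-bearing carbon at terminal nitrogen path would have the lower barrier, and it expected a clear gap between the two paths and no marginal one.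

The level is ωB97M-V/def2-TZVP//B3LYP-D3(BJ)/def2-SVP in the gas phase and the energies are given in electronic energy, unless something else is named; a barrier is counted from the separated molecules. On the order of the two paths, the blind forecast that the methyl-bearing carbon at terminal nitrogen path would have the lower barrier holds: the barrier in electronic energy above the separated molecules at ωB97M-V/def2-TZVP//B3LYP-D3(BJ)/def2-SVP in the gas phase on the methyl-bearing carbon at substituted nitrogen path, 22.3 kcal/mol, is higher than that on the methyl-bearing carbon at terminal nitrogen path, 19.8 kcal/mol. The blind forecast of 5.0 kcal/mol for the gap by which the methyl-bearing carbon at terminal nitrogen path would lie below the other, both barriers taken in electronic energy above the separated molecules at ωB97M-V/def2-TZVP//B3LYP-D3(BJ)/def2-SVP in the gas phase, came out 2.5 kcal/mol too large.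

The next question is how far the new bonds have come at each saddle point. Both transition states hold the reacting atoms in a ring of five atoms, and each has two new bonds to read. By bond order is meant the Wiberg bond order in the IAO basis, at B3LYP-D3(BJ)/def2-SVP. For N9 on C6 and N4 on C1, the calculation finds 2.19 Å for N9-C6 and 2.12 Å for N4-C1 at the transition state of the methyl-bearing carbon at substituted nitrogen path. In terms of bond order, N9-C6 has covered 32% of the way to its product bond order, and N4-C1 has covered 36% of the way to its product bond order. With the ends of the alkene exchanged, the optimised structure has 2.16 Å for N9-C1 and 2.12 Å for N4-C6 at the transition state of the methyl-bearing carbon at terminal nitrogen path. On that measure, N9-C1 has covered 31% of the way to its product bond order, and N4-C6 has covered 37% of the way to its product bond order. The transition state is early in both paths.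

With both saddle points in view, the energies can be set side by side. The methyl-bearing carbon at terminal nitrogen path is favoured over the methyl-bearing carbon at substituted nitrogen path, of the paths computed, and the barrier in electronic energy above the separated molecules at ωB97M-V/def2-TZVP//B3LYP-D3(BJ)/def2-SVP in the gas phase of the methyl-bearing carbon at terminal nitrogen path lies 2.5 kcal/mol below that of the methyl-bearing carbon at substituted nitrogen path. The two five-membered rings at the end of these paths can be compared as well. For these two products, the reaction energy in electronic energy between the separate, relaxed molecules of the two sides at ωB97M-V/def2-TZVP//B3LYP-D3(BJ)/def2-SVP in the gas phase on the methyl-bearing carbon at substituted nitrogen path, -32.4 kcal/mol, is higher than that on the methyl-bearing carbon at terminal nitrogen path, -37.1 kcal/mol. One further comparison remains, on the same pair of saddle points. The barrier in electronic energy above the separated molecules at B3LYP-D3(BJ)/def2-SVP in the gas phase on the methyl-bearing carbon at terminal nitrogen path, 13.7 kcal/mol, is lower than that on the methyl-bearing carbon at substituted nitrogen path, 16.3 kcal/mol.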